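Which bonds have to be made and broken in `[H]/N=[CH:1]\[CH:3]=[C:6](/N)O>>N=[C:1]=[CH:3][CH:6](N)O`? C6-H1 has to be made and C1-H1 has to be broken. What changes in this step is this: a carbon-hydrogen bond forms, a carbon-hydrogen bond breaks, a carbon-carbon single bond becomes a double bond and a carbon-carbon double bond becomes a single bond; the class of this step holds steps that start from one molecule, taken from a public data set and computed anew, that share one pattern of such changes with it. The sorting looks at the changing bonds and at which of them share an atom, at nothing beyond in the molecule; the members hold up to 8 non-hydrogen atoms.

What do you have on the left? You have an open chain. A nitrogen carrying its own hydrogen is double-bonded to C1, C1 carries H1 and is singly bonded to C3, and C3, with one hydrogen of its own, is double-bonded to C6. And what sits at C6? An amino group and a hydroxyl group. Which carbon receives the hydrogen? C6 does: H1 leaves C1, and C1 is joined to C6 only through C3. At the saddle point the reacting atoms C1, C3, C6 and H1 form a ring of four atoms. What is new in the product? C3-C1 rises to a double bond and C6-C3 drops to a single bond. C1 now bears no hydrogen and has two double bonds, one to its nitrogen and one to C3. C6 now has four single bonds: to C3, to the former H1, to the amino group and to the hydroxyl group.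

Gas phase, electronic energies, barriers from the minimum at the reactant end of the path; the geometries come from B3LYP-D3(BJ)/def2-SVP. The barrier of this step: 73.1 kcal/mol at B3LYP-D3(BJ)/def2-SVP; 75.4 kcal/mol at ωB97M-V/def2-TZVP; the move, +2.3 kcal/mol. Its class, 194 steps computed alike, has a median of +2.6 kcal/mol for that change, with eight of ten from +1.6 kcal/mol to +4.5 kcal/mol: this step lies inside that span. The barrier at ωB97M-V/def2-TZVP of a next step computed alike is estimated by its barrier at B3LYP-D3(BJ)/def2-SVP with the class's median added, give or take 1.9 kcal/mol: eight of ten or more of the counted steps lay inside. This step's own barriers, 73.1 kcal/mol at B3LYP-D3(BJ)/def2-SVP and 75.4 kcal/mol at ωB97M-V/def2-TZVP, differ by 2.3 kcal/mol; adding the median gives 75.7 kcal/mol and leaves 0.3 kcal/mol: within the allowance. This step is one of the 194 steps counted.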